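`c1ccccc1-c1ncn([CH2:5]CC(=O)O)n1.c12C(=O)[N:8]([O:3])C(c1cccc2)=O`

H5-O3 has to be made and C5-H5 has to be broken in `c1ccccc1-c1ncn([CH2:5]CC(=O)O)n1.c12C(=O)[N:8]([O:3])C(c1cccc2)=O>>c1ccccc1-c1nn([CH:5]CC(O)=O)cn1.C1(c2ccccc2C(=O)[N:8]1[OH:3])=O`. In kind, the step is a hydrogen atom transfer to the phthalimide N-oxyl radical. In the substrate, C5 bears H5, a second hydrogen, a ring nitrogen and a methylene carbon, and that methylene carbon carries the carboxylic acid group. The ring joined at that nitrogen has five atoms, three of them nitrogen, and holds a phenyl group on one carbon. In the phthalimide oxyl, O3 is drawn with an unpaired electron and is bonded to N8. The imide ring of this molecule has five atoms and is fused to a benzene ring. Both carbonyl carbons of that ring are bonded to N8. In the products, the former H5 is bonded to O3 and C5 is drawn with the unpaired electron. The drawn structures show N8-O3 as a single bond on both sides.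

How far has C5-H5 stretched at the transition state, and how near has H5 come to O3? What does the calculation find for N8-O3, the bond next to the receiving oxygen? How high is the barrier, and where does the step finish?

The computation gives C5-H5 measuring 1.09 Å in the path's first minimum. The saddle point shows 1.18 Å for H5-O3 and 1.35 Å for C5-H5. The new bond appears with H5-O3 of length 0.97 Å at the path's product end. For the neighbouring bond, the three structures have an N8-O3 distance of 1.25 Å in the path's first minimum, N8-O3 measuring 1.33 Å at the saddle and N8-O3 measuring 1.36 Å in the path's last minimum.

Now the energies. For everything that comes next, values are gas-phase electronic energy, measured from the partners' complex. The source of structures and energies is the neural network potential OrbMol v2. The potential aims to copy ωB97M-V/def2-TZVPD. A small network taught on like steps at the potential's target DFT level corrected each electronic energy. The climb to the transition state comes out as a barrier of 27.1 kcal/mol. The balance between the two sides of the step is a 16.9 kcal/mol reaction energy, from the first minimum to the last, the products staying together as one complex. The start is one located arrangement of the partners, in one conformer, which need not be the lowest. Zero-point energy is not part of the electronic energies, while a hydrogen moves in this step.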